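`CC(=O)OC[C:7]1=[C:2](C#N)[C@@H:5]2O[C@H:3]1[CH:8]=[CH:6]2>>CC(=O)OC[C:7]#[C:2]C#N.o1[cH:5][cH:6][cH:8][cH:3]1`

`COc1ccccc1[C:7]1=[C:2](C#N)[C@H:5]2O[C@@H:3]1[CH:8]=[CH:6]2>>COc1ccccc1[C:7]#[C:2]C#N.o1[cH:5][cH:6][cH:8][cH:3]1`

The pair shown is made of two reactions of a single class: from left to right as drawn, a retro-Diels-Alder loss of an alkyne from a 7-oxanorbornadiene to a furan each time.

Notes to self on this pair. Same in both members: a cyano group on C2 and a ring oxygen bridging C3 and C5, in a left-hand molecule whose six-membered carbon ring runs C2, C5, C6, C8, C3, C7 and holds the double bonds C7-C2 and C6-C8. On the right-hand side of both stand furan, whose five-membered ring holds C5, C6, C8, C3 and the oxygen, and a separate alkyne built on C7 and C2.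

Gone on the right: C5-C2 and C3-C7, both broken. No bond joins two atoms that were unbonded on the left. C7-C2 rises to a triple bond. C5-C6 and C8-C3 gain double-bond character in the furan ring, and C6-C8 drops to a single bond.

The one group that is changed stands on C7, itself an atom whose bonds change. In the acetoxymethyl member it is bonded through its methylene carbon, which carries the acetoxy oxygen. In the 2-methoxyphenyl member it is bonded through a benzene ring carbon, and the methoxy group stands on the ring carbon next to that one. On the left, C7 has C2 and C3 as ring neighbours; on the right, each group sits on the alkyne end C7, with C2 as its neighbour.

The reaction energies compared come from the single level B3LYP-D3(BJ)/def2-SVP, for the gas phase; which member has the lower, that is the more negative, reaction energy is said only for differences above 1.0 kcal/mol; the same structures, optimised at B3LYP-D3(BJ)/def2-SVP, are used for both kinds of energy, and the harmonic frequencies come from that level; for both members the reaction energy is taken between the separate, relaxed molecules of the two sides, right-hand side less left-hand side; each free energy is that of ideal gases at 1 atm and 298.15 K; one molecule ends as two in both reactions: translation and rotation are gained at the cost of vibration, a gain of entropy that the free energy counts and the electronic energy does not.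

The reaction energies in electronic energy are 17.2 kcal/mol (the acetoxymethyl member) and 13.8 kcal/mol (the 2-methoxyphenyl member), so that the 2-methoxyphenyl member lies 3.4 kcal/mol lower.

In free energy, 0.0 kcal/mol is computed as the reaction energy of the acetoxymethyl member, -2.8 kcal/mol as that of the 2-methoxyphenyl member; the two differ by 2.8 kcal/mol, with the 2-methoxyphenyl member the lower.

The difference, the 2-methoxyphenyl member's reaction energy less the acetoxymethyl member's, is what a formal exchange would cost or give: the 2-methoxyphenyl member's reaction forwards together with the acetoxymethyl member's backwards.

The shifts from electronic energy to free energy are -17.2 kcal/mol (the acetoxymethyl member) and -16.6 kcal/mol (the 2-methoxyphenyl member); the difference between the two changes by 0.6 kcal/mol, from -3.4 kcal/mol to -2.8 kcal/mol.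

For 202 pairs from 157 reactions of the class, one reaction energy shifts by 15.3 kcal/mol and a pair's difference by 0.3 kcal/mol (median sizes); in eight pairs out of ten the difference changes by 1.3 kcal/mol at most; a lower member is named in electronic energy in 108 pairs; in free energy that member stays lower in 94, gives way in none, and the call is too close in 14; this pair was itself counted.

For one more pair from the class, take the difference as it stands in electronic energy and use that value in free energy: eight pairs out of ten stay within 1.3 kcal/mol; the lower member stays the lower in 94 of 108 pairs that can be ranked; one reaction energy alone shifts by 15.3 kcal/mol in the median, at least double the 0.3 kcal/mol of a difference; what is measured is the change of the kind of energy, not the error of the harmonic treatment.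

The rule, applied to this pair, misses by 0.6 kcal/mol, within the 1.3 kcal/mol allowed; in electronic energy as in free energy, the lower reaction energy belongs to the 2-methoxyphenyl member.

How often such an estimate holds was counted on some computed cases of the class; for further cases it may hold less often.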